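Notes to self, drawings up top: `[N:14]1=[CH:13][NH:5][CH:11]=[CH:1][CH:4]1[OH:7]>>[H]/[N:5]=[CH:13]/[N:14]=[CH:4]\[OH:7].[CH:11]#[CH:1]` is the first reaction and `[H]/N=C(/C)[N:10]([OH:16])[C:6](=C)[CH3:2]>>[H]/N=C(/C)[N+:10]([O-:16])=[C:6]=C.[CH4:2]` is the second reaction.

Start with the first reaction and read the reactant off the drawing. It is a six-membered ring with two nitrogens, N14 and N5, and C13 between them. Walking round: N14 is double-bonded to C13, C13 is joined to N5, which carries a hydrogen, N5 is joined to C11, C11 is double-bonded to C1, C1 is joined to C4, and C4 closes the ring onto N14. C4 is the one ring carbon without a double bond; it holds a hydrogen and the hydroxyl group with O7. C13, C11 and C1 carry a hydrogen each.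

Two ring bonds break: C4-C1 and N5-C11. Taken out, they cut the ring into a two-carbon unit, C11 and C1, and a four-atom stretch, N5, C13, N14 and C4. Nothing new gets joined: no bond forms between atoms that were apart. C11-C1, double in the ring, rises to a triple bond, and that unit leaves as acetylene, each carbon keeping its hydrogen. The other atoms stay in an open chain, N5, C13, N14, C4, O7, and its double bonds shift along it. N5-C13 rises to a double bond, C13-N14 drops to a single bond, and C4-N14 rises to a double bond. C4-O7 is drawn single on both sides. Every hydrogen stays on its atom: N5 keeps its hydrogen, now as an imine nitrogen, and the hydroxyl group stays on C4. What is new at the end is the carbon-carbon triple bond and an open chain that runs from an imine nitrogen to a carbon bearing the hydroxyl group.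

All barriers here stand at ωB97M-V/def2-TZVP on geometries from B3LYP-D3(BJ)/def2-SVP in the gas phase; each barrier is counted from the minimum at the reactant end of the path. Zero-point and thermal terms come from a frequency calculation at B3LYP-D3(BJ)/def2-SVP, at 298.15 K. The first reaction's barrier in kcal/mol: electronic energy 76.3; with zero-point energy 72.6; enthalpy 72.8; free energy (harmonic, 1 atm) 72.8; free energy (low modes after Grimme, 1 M) 72.6.

The second reaction starts from an open molecule with N10 at its centre. N10 carries three groups: the hydroxyl group, O16 with H16; an imine carbon that also bears a methyl group and a nitrogen with its hydrogen; and C6. C6 has a double bond to a methylene end and a single bond to the methyl carbon C2. Hydrogens sit on the two methyl groups, the methylene end, the imine nitrogen and O16.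

H16 is the one that moves: O16-H16 breaks and C2-H16 forms. C2-C6 breaks as well, and C2 leaves with its own three hydrogens plus H16 as methane. On the heavy-atom side, N10-C6 rises to a double bond, and C6 then has double bonds on both sides, to N10 and to the methylene end. O16 stays on N10 and ends with a formal minus charge, facing a formal plus charge on N10. The imine part is drawn the same on both sides. New at the end are methane, the adjacent double bonds at C6 and the pair of formal charges on N10 and O16.

The second reaction's barrier in kcal/mol: electronic energy 77.3; with zero-point energy 71.8; enthalpy 71.9; free energy (harmonic, 1 atm) 71.6; free energy (low modes after Grimme, 1 M) 71.6. Moving the standard state from 1 atm to 1 M leaves both free-energy barriers as they are: in each reaction one species goes in and one saddle point comes out. Apart from the standard state, the last step moves the first reaction's barrier by -0.2 and the second's by 0.0 kcal/mol: the low modes' treatment after Grimme.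

Back to the drawings, read side by side. Both reactants are neutral and carry a hydroxyl group and a carbon-nitrogen double bond. Both reactions break a carbon-carbon bond and shed a hydrocarbon piece, acetylene in the first reaction and methane in the second, and all the nitrogen and oxygen atoms stay out of that piece. They part in plenty of ways as well. The first reactant is a ring; the second is open. The hydrocarbon piece of the first reaction holds a triple bond, that of the second holds only single bonds. The hydroxyl hydrogen of the first reaction stays on its oxygen, while that of the second ends on carbon. The heavy product of the second reaction carries formal charges as drawn, and the open chain of the first reaction carries none. Each drawing also has its own set of groups around the changing bonds.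

Put next to each other, one or more of the bonds that form or break in the second reaction end at a hydrogen atom, in the first reaction none does; both start from one molecule and end as more than one; the two are paired because their electronic barriers lie within 5.0 kcal/mol, their heavy atoms within three, they share no molecule and are not of one class. The two barriers lie within 1.0 kcal/mol of each other at both ends of the series, in electronic energy and in free energy (low modes after Grimme, 1 M). Zero-point energy gives +1.8, the step to enthalpy +0.1, the step to free energy +0.3 and the last step -0.2 kcal/mol to the first reaction's barrier less the second's: in sum +2.0 kcal/mol, from -1.0 kcal/mol in electronic energy to +1.0 kcal/mol in free energy (low modes after Grimme, 1 M); a plus raises the first reaction's barrier against the second's. No other step moves the gap as far as zero-point energy does; in 81 of every 100 pairs of this kind (a hydrogen at the changing bonds in one reaction alone; both from one molecule to more than one) chosen as this one is, computed alike, in which one step leads at all, the same step leads. Adding zero-point energy moves the second reaction's barrier by -5.5 and the first reaction's by -3.7 kcal/mol: the second reaction's step is the lower.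

O16-H16 is the hydroxyl bond on N10, and it breaks in the second reaction as drawn.

Before anything changes the first reaction has six bonds to hydrogen as drawn, the second ten. The first reaction has six modes above 2,500 cm-1 in the reactant and six at the saddle point; the second has ten and nine; in both the first count equals the number of bonds to hydrogen atoms; in the second reaction one bond to hydrogen breaks, O16-H16, and one such mode is missing at the saddle point; in the first reaction none breaks and none is missing. The modes above 2,500 cm-1 move the first reaction's barrier by -0.1 and the second's by -5.6 kcal/mol: the second reaction's part is the lower; all other modes together move the first's by -3.6 and the second's by +0.1 kcal/mol. In this pair, as in 82 of 100 of its kind, the lower zero-point step is that of the reaction with a hydrogen among the atoms whose bonds form or break; here every pair of the kind is counted, whichever step leads, and only the two zero-point steps are compared. Stretches of bonds to hydrogen make up the modes above 2,500 cm-1; the second reaction's saddle point has one such stretch fewer than the reactant, that of the bond to hydrogen that breaks, and that stretch's zero-point energy comes off the barrier; of the gap of 5.5 kcal/mol that the modes above 2,500 cm-1 put between the two zero-point steps, all other modes together close 3.7 kcal/mol again.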